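`CC[C:4](=[O:1])/[CH:7]=[C:2](/C)[O:8][C:9](=O)CC(=O)OC>>CC/[C:4]([O:1][C:9](=O)CC(=O)OC)=[CH:7]/[C:2](C)=[O:8]`

`CC[C:4](=[O:1])/[CH:7]=[C:2](/C)[O:8][C:9](=O)c1ccc(Cl)cc1>>CC/[C:4]([O:1][C:9](=O)c1ccc(Cl)cc1)=[CH:7]/[C:2](C)=[O:8]`

As drawn, from left to right, either reaction is a 1,5-shift of an acyl group between the two oxygens of an enol ester of a 1,3-dicarbonyl compound.

Both the (methoxycarbonyl)methyl member and the 4-chlorophenyl member share one skeleton and one set of reacting atoms. Each reactant has a chain of six carbons. C4 is a ketone carbon, double-bonded to O1 and bearing an ethyl group. C7 bears one hydrogen and is double-bonded to C2, which carries a methyl group and the ester oxygen O8. O8 is joined to the acyl carbon C9, which has a carbonyl oxygen of its own.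

In the reaction, O1-C9 forms and O8-C9 breaks. Along the chain, C4-C7 rises to a double bond and C7-C2 drops to a single bond. C2-O8 rises to a double bond and O1-C4 drops to a single bond.

One group differs between the two reactions, and it stands directly on C9, an atom at both of the bond changes named for the acyl group. In the (methoxycarbonyl)methyl member, C9 bears a methylene carbon that leads on to a methyl ester. In the 4-chlorophenyl member, C9 bears a benzene ring with a chlorine atom opposite the point of attachment.

Each product is an isomer of its reactant: an enol ester with the acyl group on O1. There, C4 carries the ethyl group and C2 is a ketone carbon bearing the methyl group and O8.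

Both members' barriers are counted from the reactant at its lowest located minimum; no lower barrier is named where the two lie within 1.0 kcal/mol; the barriers are told in electronic energy, in the gas phase; each structure is the one optimised at B3LYP-D3(BJ)/def2-SVP, whatever the level of its energy.

At M06-2X/def2-TZVP, the (methoxycarbonyl)methyl member has a barrier of 16.6 kcal/mol and the 4-chlorophenyl member one of 18.7 kcal/mol: the two lie 2.1 kcal/mol apart, and the (methoxycarbonyl)methyl member has the lower barrier.

At ωB97M-V/def2-TZVP one finds a barrier of 14.3 kcal/mol for the (methoxycarbonyl)methyl member and of 16.2 kcal/mol for the 4-chlorophenyl member; the (methoxycarbonyl)methyl member's is the lower by 1.9 kcal/mol.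

Set against M06-2X/def2-TZVP, ωB97M-V/def2-TZVP moves the (methoxycarbonyl)methyl member's barrier by -2.3 kcal/mol and the 4-chlorophenyl member's by -2.5 kcal/mol; with its sign, as the 4-chlorophenyl member's barrier less the (methoxycarbonyl)methyl member's, the gap reads +2.1 kcal/mol and then +1.9 kcal/mol: a move of 0.2 kcal/mol.

For the 311 pairs counted in this class, which 235 reactions make up, the median size of a barrier's move is 2.3 kcal/mol, that of a gap's move 0.2 kcal/mol; 0.4 kcal/mol or less holds for eight of ten gaps; 170 of the pairs have a gap that is called at M06-2X/def2-TZVP: at ωB97M-V/def2-TZVP the order is kept in 158 of these, turned round in none and too close to call in 12; this pair is one of those counted.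

Should a further pair of this class come up, the estimate of the gap at ωB97M-V/def2-TZVP is the gap at M06-2X/def2-TZVP, to within 0.4 kcal/mol in eight cases of ten; against a gap's 0.2 kcal/mol, a barrier's own median move is 2.3 kcal/mol: twice as much or more; these numbers leave aside how near either level comes to the truth.

For this pair the gap's move is 0.2 kcal/mol: within the 0.4 kcal/mol of eight in ten; the (methoxycarbonyl)methyl member has the lower barrier at M06-2X/def2-TZVP and at ωB97M-V/def2-TZVP alike: the order holds.

How often such an estimate holds was counted on some computed cases of the class; for further cases it may hold less often.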